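`CC(=O)[CH:7]=[N+:8]=[N-:6].CS/[CH:5]=[CH:9]/C`

The ring of five atoms in which the bonds change at the transition state runs C7, N8, N6, C9, C5 and back to C7, and you can trace it in the reaction as drawn: `CC(=O)[CH:7]=[N+:8]=[N-:6].CS/[CH:5]=[CH:9]/C>>CS[C@H:5]1[C@H:7](C(C)=O)[N:8]=[N:6][C@@H:9]1C`. What do you have on the left? Two molecules: the diazo compound `CC(=O)C=[N+]=[N-]` and the alkene `C/C=C/SC`.

Take the diazo compound. C7 carries one hydrogen and the acetyl group, and it is double-bonded to N8. N8 bears a formal positive charge. N6, at the end of the chain, bears a formal negative charge. You can read C7, N8 and N6 as a chain of three atoms with an open end on each side.

Now the alkene. C5 carries the methylthio group, C9 carries the methyl group, each has one hydrogen, and the double bond between them is drawn trans.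

Which bonds must form? Compare the two sides: C7-C5 forms, and N6-C9 forms. Each end of the chain meets one carbon of the alkene. C7 meets the carbon that bears sulfur, and N6 meets the carbon that bears the methyl group.

What becomes of the double bonds you started with? C7-N8 drops to a single bond, and C5-C9 drops to a single bond. Two bonds form and none breaks, so every atom on the left is still there on the right. The product shows a double bond between N8 and N6, and no atom in it carries a formal charge.

What does that product look like? It is a five-membered ring with two neighbouring nitrogens. Walk round it: C5 with the methylthio group, C7 with the acetyl group, N8, N6, C9 with the methyl group, and back to C5. C5, C7 and C9 each carry four different groups, so the drawn product has three stereocentres.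

All of this happens in one step, across one saddle point. How high is it?

Energies are electronic, at B3LYP-D3(BJ)/def2-SVP; the barrier is counted from the complex of the two partners; each number in a solvent rests on single points at the gas-phase geometries and is set against the gas phase; 0.5 kcal/mol or less counts as about the same. The calculation gives this step a barrier of 23.7 kcal/mol in the gas phase. The conductor-like model lowers the barrier by 0.5 kcal/mol in acetonitrile and lowers it by 0.3 kcal/mol in toluene: both count as about the same as in the gas phase. SMD lowers the barrier by 1.3 kcal/mol in acetonitrile and lowers it by 0.9 kcal/mol in toluene. For acetonitrile SMD leaves the barrier 0.8 kcal/mol below the conductor-like model's, the larger of the two gaps between the models. The charges are IAO charges. The labelled atoms are C7 with its acetyl group, N8, N6, C9 with its methyl group and C5 with its methylthio group, and at them C7-C5 and N6-C9 form and C7-N8 and C5-C9 drop to single bonds. Signs aside, the labelled atoms bear 0.28 e less charge at the transition state than at the reactant end of the path. Of every 100 of the 7,221 steps computed alike whose labelled atoms bear over 0.10 e less charge, signs aside, at the transition state, acetonitrile in the conductor-like model lowers the barrier in 31, leaves it about the same in 37 and raises it in 32: this step is one of the 37 with about the same barrier; in SMD acetonitrile lowers this step's barrier.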